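Two paths lead away from the same pair of molecules. One partner is `CC[C:7]#[N+:8][CH2-:3]`: a methylene end, C3, is joined to N8, and N8 is joined to C7, which bears an ethyl group. The other partner is the alkyne `CCC[C:1]#[C:6]C`, whose triple bond C1-C6 has a propyl group on C1 and a methyl group on C6. The atoms C3 and C7 are the two ends that have to reach the triple bond, and there are two ways to pair them with its carbons.

Path 2 is the reaction `CC[C:7]#[N+:8][CH2-:3].CCC[C:1]#[C:6]C>>CCC[C:1]1=[C:6](C)[CH2:3][N:8]=[C:7]1CC`. Here C7 bonds to the propyl-bearing C1 and C3 bonds to the methyl-bearing C6, so C7-C1 and C3-C6 are the new bonds. The product `CCCC1=C(C)CN=C1CC` has the methylene carbon beside the methyl-bearing ring carbon.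

Path 1 is the reaction `CC[C:7]#[N+:8][CH2-:3].CCC[C:1]#[C:6]C>>CCC[C:1]1=[C:6](C)[C:7](CC)=[N:8][CH2:3]1`. Here the pairing is crossed, and C7-C6 and C3-C1 are the new bonds. The product `CCCC1=C(C)C(CC)=NC1` has the methylene carbon beside the propyl-bearing ring carbon.

Each product is a five-membered ring of four carbons and one nitrogen, and in each the triple bonds C1-C6 and C7-N8 become ring double bonds. The fork, then, lies in which alkyne carbon meets which end. How high is the barrier on each path, and does a gap separate the two?

The bonds come before the energies. For the state of the bonds and of the atoms they join, by bond order is meant the Wiberg bond order in the IAO basis, by charge the IAO charge, at B3LYP-D3(BJ)/def2-SVP.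

Start with path 2, where C7 has to meet C1 and C3 has to meet C6. Has one of the two new bonds come further than the other by the saddle point? At the transition state of path 2, C3-C6 and C7-C1 are about equally far along.

Path 1 brings C7 to C6 and C3 to C1. Does either new bond stand out in front here? At the transition state of path 1, C3-C1 and C7-C6 are about equally far along.

With both saddle points described, the energies can come in. Unless something else is named, barriers are counted from the separated molecules and given in electronic energy, in the gas phase, at ωB97M-V/def2-TZVP//B3LYP-D3(BJ)/def2-SVP. What does each path come to? The barrier in electronic energy above the separated molecules at ωB97M-V/def2-TZVP//B3LYP-D3(BJ)/def2-SVP in the gas phase on path 1, 11.4 kcal/mol, and that on path 2, 11.1 kcal/mol, are about the same. Set against each other, the barrier in electronic energy above the separated molecules at ωB97M-V/def2-TZVP//B3LYP-D3(BJ)/def2-SVP in the gas phase of path 2 and that of path 1 lie 0.3 kcal/mol apart, which counts as about the same.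

Does that gap allow a verdict between the two pairings? Path 2 and path 1 lie too close to name a winner.

Where on the way to the ring do the two saddle points stand? The transition state is early in both paths. Compared point by point, the two paths are about the same in the mean share of their change in bond order that the two forming bonds have made, the charge on C7, the charge on C3 and the synchronicity, all at the transition state.

What do the two carbons of the alkyne carry at these saddle points? On path 2, the calculation has C1 with a charge of -0.08 e at the transition state of path 2 and C6 with a charge of -0.10 e. On path 1, the optimised structure has C6 with a charge of -0.07 e at the transition state of path 1 and C1 with a charge of -0.10 e.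

What of the two ring products? The reaction energy in electronic energy between the separate, relaxed molecules of the two sides at ωB97M-V/def2-TZVP//B3LYP-D3(BJ)/def2-SVP in the gas phase on path 1, -94.3 kcal/mol, and that on path 2, -94.6 kcal/mol, are about the same.

Scored a second way, the barrier in electronic energy above the separated molecules at B3LYP-D3(BJ)/def2-SVP in the gas phase on path 1, 8.9 kcal/mol, and that on path 2, 8.6 kcal/mol, are about the same.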